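`C[C:7]#[N+:5][O-:8].CC(C)/[CH:9]=[CH:1]/[N+](=O)[O-]>>CC(C)[C@@H:9]1[C:7](C)=[N:5][O:8][C@H:1]1[N+](=O)[O-]`

`C[C:7]#[N+:5][O-:8].CC/[CH:9]=[CH:1]/[N+](=O)[O-]>>CC[C@@H:9]1[C:7](C)=[N:5][O:8][C@H:1]1[N+](=O)[O-]`

One class holds both reactions shown: taken from left to right as drawn, either one is a 1,3-dipolar cycloaddition of a nitrile oxide to an alkene.

Notes to self on the drawings. Same in both reactions: the nitrile oxide `C[C:7]#[N+:5][O-:8]`, with a methyl group on C7, a triple bond from C7 to N5, a single bond from N5 to O8, a formal plus charge on N5 and a formal minus charge on O8. Also the same: the other left-hand molecule has a C9-C1 double bond, with the nitro group on C1. So each left-hand side holds two separate molecules. Each right-hand side is one molecule, built on a ring of five atoms: C9, C7, N5, O8, C1.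

Now the changes, which are the same for both members. C7-C9 forms. O8-C1 forms. C9-C1 drops to a single bond. C7-N5, triple on the left, is a double bond on the right. The formal charges on N5 and O8 are gone on the right. Every pair of atoms bonded on the left is still bonded on the right.

The one changed group sits directly on C9, an atom whose bonds change: isopropyl in the isopropyl member, ethyl in the ethyl member. On the left, C9 is an alkene carbon bonded to C1. On the right, it is a ring carbon bonded to C1 and C7. Either way, the group stands next to C1, which carries the nitro group. The carbon attached to C9 bears two methyl groups in the isopropyl member and one in the ethyl member.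

The four numbers rest on the structures optimised at B3LYP-D3(BJ)/def2-SVP; neither the kind of energy nor the medium changes: each number is an electronic reaction energy in the gas phase; one definition serves both members: right-hand side less left-hand side, taken between the separate, relaxed molecules of the two sides; lower means further towards the negative; at 1.0 kcal/mol or less apart, two reaction energies are too close to call.

Taken at B3LYP-D3(BJ)/def2-SVP, the reaction energy is -42.7 kcal/mol in the isopropyl member's case and -41.6 kcal/mol in the ethyl member's: the isopropyl member is lower in reaction energy by 1.1 kcal/mol.

At B3LYP-D3(BJ)/def2-TZVP the isopropyl member shows a reaction energy of -38.0 kcal/mol, the ethyl member one of -37.5 kcal/mol: too close to call, the difference being 0.5 kcal/mol.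

Run the ethyl member's reaction forwards and the isopropyl member's backwards, on paper: the energy of that exchange is the ethyl member's reaction energy less the isopropyl member's.

The step from B3LYP-D3(BJ)/def2-SVP to B3LYP-D3(BJ)/def2-TZVP changes the reaction energy of the isopropyl member by +4.7 kcal/mol and that of the ethyl member by +4.1 kcal/mol; the difference reads +1.1 kcal/mol at B3LYP-D3(BJ)/def2-SVP and +0.5 kcal/mol at B3LYP-D3(BJ)/def2-TZVP and so changes by 0.6 kcal/mol.

For this class the count runs over 865 pairs, which draw on 961 reactions: 0.5 kcal/mol is the median size of a difference's change, 4.4 kcal/mol that of a reaction energy's shift; in eight pairs out of ten the change is 0.9 kcal/mol or less; ranking is possible at B3LYP-D3(BJ)/def2-SVP for 624 pairs: at B3LYP-D3(BJ)/def2-TZVP the ranking comes out the same in 541, opposite in none, too close to call in 83; this pair was itself counted.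

For a pair of the class that was not counted, estimate the difference at B3LYP-D3(BJ)/def2-TZVP by the one at B3LYP-D3(BJ)/def2-SVP; eight times out of ten the two lie within 0.9 kcal/mol; the lower member stays the lower in 541 of 624 pairs that can be ranked; single reaction energies are shifted at least twice as much, 4.4 kcal/mol against 0.5 kcal/mol in the median; the accuracy of either level is not what these counts test.

The rule, applied to this pair, misses by 0.6 kcal/mol, within the 0.9 kcal/mol allowed; the ranking that can be given at B3LYP-D3(BJ)/def2-SVP, with the isopropyl member lower, is too close to call at B3LYP-D3(BJ)/def2-TZVP.

How often such an estimate holds was counted on some computed cases of the class; for further cases it may hold less often.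

The reaction energies are better taken from ωB97M-V/def2-TZVP, which on the same geometries gives -49.9 kcal/mol for the isopropyl member and -49.0 kcal/mol for the ethyl member.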